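How high is the barrier in `O(C)c1cc(cc2c1sc(c2)-c1cn(c2ncnc(c12)N)[C@@H]1CN(CC1)C([C:6]#[CH:4])=O)C.c1cc(OC)ccc1[N:5]=[N+:8]=[N-:7]>>c1c2cc(sc2c(cc1C)OC)-c1cn([C@H]2CCN(C2)C([c:6]2[cH:4][n:7][n:8][n:5]2-c2ccc(OC)cc2)=O)c2ncnc(N)c12`, and how long are the two new bonds at its transition state?

The forecaster thought that the aryl azide would have to meet the triple bond thermally, with no copper present. Let us read the drawing patiently. In the substrate, the triple bond joins C4, which bears hydrogen, to C6, which bears the amide carbonyl. In the anisyl azide, N5 bears the anisyl ring and N7 is the terminal nitrogen. The bonds C4-N7 and C6-N5 form, and a triazole ring closes.

The forecaster reasoned that the barrier would come from the azide having to bend and the alkyne having to distort. It thought the amide carbonyl would lower the alkyne acceptor orbital and the methoxy group would raise the donor ability of the azide. The forecaster judged that both effects would help only modestly. It argued that the orientation put the aryl-bearing nitrogen next to the carbon carrying the amide, and that the amide was only a moderate activator. The forecaster reasoned that the partners would give up their association energy, and that this loss would add to the barrier.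

For the bonds, the forecaster pictured an uneven transition state. It reasoned that the unhindered terminal nitrogen N7 would bond more readily. It argued that the polarisation of the alkyne would reinforce this, with the electrophilic beta carbon C4 meeting N7. The forecaster concluded that C4-N7 would be the shorter forming bond. It expected C6-N5 to remain longer, slowed by contact between the aryl group and the amide and by the lower electrophilicity of the alpha carbon C6.

Now to the calculation.

The reaction is a cycloaddition of an azide to a terminal alkyne that gives the 1,5-triazole.

Both geometries and energies are those of OrbMol v2, which is a neural network potential. The potential approximates ωB97M-V with def2-TZVPD. Geometries and energies both carry a correction from a small network trained on related steps at the potential's target DFT level.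

The measure is gas-phase electronic energy, from the two partners' complex.

You asked about the height, so that comes next. For this step the calculation finds a 24.5 kcal/mol barrier; the blind forecast of 21.0 kcal/mol for the barrier turned out 3.5 kcal/mol too low. The product side comes with a reaction energy of -62.6 kcal/mol between the two end minima. Only one starting conformer and arrangement of the partners was followed.

Now for your question on the bonds. GFN2-xTB yielded charges and Wiberg bond orders. The triazole in the product has a C4-N7 separation of 1.36 Å in the path's last minimum and C6-N5 measuring 1.36 Å at the path's product end. At the transition state, the bonds of the alkyne and the azide show a bond order of 2.52 for C4-C6 at the saddle, a bond order of 1.47 for N5-N8 and a bond order of 2.02 for N8-N7. The two forming bonds there carry a bond order of 0.35 for C4-N7 and a bond order of 0.24 for C6-N5.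

Take their lengths one at a time. The saddle point has a C4-N7 separation of 2.01 Å. The guess of 1.98 Å for C4-N7 proved 0.03 Å too short. The other forming bond appears with C6-N5 measuring 2.20 Å in the transition state. The guess of 2.32 Å for C6-N5 was 0.12 Å too long.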